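The bonds to be made and broken carry their atom labels in this reaction: `CC[C:6]#[N+:9][N-:2][CH:1]=[CH2:3]>>CC[C:6]1=[N:9][N:2]=[CH:1][CH2:3]1`. The step drawn here, read from left to right, is a 1,5-electrocyclisation of an N-vinyl nitrile imine. The reactant is an open chain of five heavy atoms, running C6, N9, N2, C1, C3, with an ethyl group on C6 as its one substituent. C6 carries that ethyl group and a triple bond to N9, and it has no hydrogen. N9 bears a formal positive charge and N2, its neighbour, a formal negative charge. N2 is joined by a single bond to C1. C1 carries one hydrogen and a double bond to C3, and C3 is the methylene end of the vinyl group, with two hydrogens. The two ends of the chain are therefore C6 and C3, and they are the atoms that have to meet. C6-C3 is the one new bond, and it forms between those ends. No bond is lost outright; the other changes are changes of bond order. C6-N9 drops to a double bond. C1-C3 drops to a single bond. N2-C1 rises to a double bond. N2-N9 is drawn as a single bond on both sides of the arrow. The product is a neutral five-membered ring. In it C3 is a ring methylene between C1 and C6, C6 bears the ethyl group, C1 bears its hydrogen, and the two nitrogens carry neither a hydrogen nor a formal charge. Geometries from B3LYP-D3(BJ)/def2-SVP; on them electronic energies in the gas phase, barriers from the reactant at its lowest located minimum. -3.7 kcal/mol: by so much this step's barrier moves from M06-2X/def2-TZVP, 17.0 kcal/mol, to ωB97M-V/def2-TZVP, 13.3 kcal/mol. Over 100 steps of the class, computed alike, that change has a median of -4.1 kcal/mol; its middle eight tenths run from -5.1 kcal/mol to -3.7 kcal/mol: this step lies at the upper edge of that span. A next step of this class computed alike: its barrier at M06-2X/def2-TZVP plus the class's median, give or take 1.0 kcal/mol, is what to expect at ωB97M-V/def2-TZVP: it held in eight of ten or more of these steps. This step's own sum, 12.9 kcal/mol, misses its barrier at ωB97M-V/def2-TZVP by 0.4 kcal/mol: within the allowance; with nothing added the two barriers lie 3.7 kcal/mol apart; this step is one of the 100 steps counted.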